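Here is the molecule, as drawn: `O=C1c2ccccc2CN1C1CN(C2[CH2:2][N:6]([C:1](=[O:4])[c:7]3sc4cc(C(F)(F)F)ccc4[cH:3]3)[CH2:5]2)C1`.

Start at the far end, at the benzene ring fused to a five-membered lactam ring. The lactam nitrogen carries a four-membered azetidine ring through one of its carbons. The nitrogen of that azetidine carries a second azetidine, again through a ring carbon, and the nitrogen of this second ring is N6. Its two ring methylene carbons, C2 and C5, sit on either side of it. N6 is also bonded to the carbonyl carbon C1, which holds O4 and C7. C7 belongs to a benzothiophene, lying between the ring sulfur and C3, and a trifluoromethyl group sits on the benzene half of that system. The moving part is the bond C1-N6, with the carbonyl and benzothiophene on one side and the azetidine on the other.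

The step is a rotation about the carbon-nitrogen bond of a tertiary amide.

The whole chain back to the lactam rides along on the azetidine side.

The origin of both energies and geometries is a neural network potential named OrbMol v2.

The drawing leaves several things open. Which ring carbon keeps company with O4 at each end? How far does C1-N6 stretch on the way? Does N6 keep its shape? Does the benzothiophene stay in line with the carbonyl? What does the turn cost, and do the two ends sit level?

The side of O4 is held by C2 before the turn and by C5 after the turn. The dihedral angle O4-C1-N6-C2 passes from about -15° through 51° in the transition state to about 150°. The torsion angle O4-C1-N6-C5 is about -150° before the turn, -51° in the transition structure and about 15° after the turn. At the transition state both groups on N6 lean toward O4, one on each face of the carbonyl plane.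

Now the bonds. C1-N6 is 1.43 Å at the saddle, against 1.36 Å before the turn and 1.35 Å after the turn. The angle sum at N6 reads about 320° at the saddle point, against 350° before the turn and 351° after the turn. C1-O4 runs from 1.22 Å before the turn to 1.21 Å at the saddle and to 1.22 Å after the turn. The departure from flat about C1-C7 goes from about 10° through about 0° in the transition structure to about 10°.

OrbMol v2 imitates ωB97M-V with def2-TZVPD.

C1-C7 comes to 1.47 Å at the transition state, against 1.49 Å before the turn and 1.49 Å after the turn.

Values are gas-phase electronic energy, measured from the starting minimum.

The turn passes over a saddle point 12.6 kcal/mol above the start.

A single initial conformer lies behind the barrier.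

The end lies at 0.0 kcal/mol against the start, which counts as level. C2 and C5 are alike in the drawing, so any gap between the ends comes from the shape of the rest.

Just one of the two paths over the top was calculated.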